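The forecaster thought of the two unlike ends of the alkene on seeing this drawing: `[CH2:6]=[S+:7][O-:8].C[C:5](C)=[CH:9]C(F)(F)F>>C[C:5]1(C)[O:8][S:7][CH2:6][C@@H:9]1C(F)(F)F`. As drawn, from left to right, this step is a 1,3-dipolar cycloaddition of a sulfine (a thiocarbonyl oxide) to an alkene. Partner A is `[CH2:6]=[S+:7][O-:8]`, which bears C6, S7 and O8, and partner B is `C[C:5](C)=[CH:9]C(F)(F)F`, which bears C5 and C9.

Read the drawing atom by atom. C6 is the methylene end of partner A, S7 is its middle atom with the formal plus charge, and O8 carries the formal minus charge. In partner B, C5 bears two methyl groups and C9 bears one hydrogen and the trifluoromethyl group. Two bonds form, C6-C9 and O8-C5. C6-S7 drops to a single bond, and C9-C5 drops to a single bond. The product is a five-membered ring in which S7 links O8 to C6.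

The forecaster reasoned that the two methyl groups would make C5 the electron-rich end, a natural partner for O8, but this is probably mistaken, as they tend to push π density towards C9. It reasoned that the trifluoromethyl group would make C9 the electrophilic end, a natural partner for the softer C6, but this too is probably mistaken, as that group tends to make the far carbon, C5, the electrophilic one. The forecaster expected O8-C5 to stay long at the transition state because it must form at a tertiary carbon, and it expected C6-C9 to be the tighter contact. The forecaster concluded that the transition state would be early because both partners should stay close to planar. It reasoned that a reactive sulfine, a polarised alkene and a strongly downhill ring closure should help the barrier, while the two methyl groups on C5 should add some cost.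

Now to the calculation. It locates a saddle point with a single imaginary frequency of 399i cm-1, and the path runs in one stage. For anyone who makes rings, the natural starting point is how close the reacting ends have come at this saddle point. Take the carbon-carbon bond of the ring, which is complete with C6-C9 at 1.54 Å at the product end of the path. The saddle point has C6-C9 at 2.23 Å at the transition state. The forecast of 2.22 Å for C6-C9 was 0.01 Å too short, which counts as a hit.

The carbon-oxygen bond of the ring is complete with O8-C5 at 1.43 Å at the product end of the path. The saddle point has O8-C5 at 2.27 Å at the transition state. The forecast of 2.52 Å for O8-C5 was 0.25 Å too long.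

Lengths alone leave open how much bonding has taken place, so the electrons come next. The charges are IAO charges and the bond orders are of Wiberg's kind, in the IAO basis, at B3LYP-D3(BJ)/def2-SVP. The two new bonds carry a C6-C9 bond order of 0.37 at the transition state and an O8-C5 bond order of 0.26. Among the bonds present from the start, the same structure has a C6-S7 bond order of 1.38, a C9-C5 bond order of 1.47 and an S7-O8 bond order of 1.16. How far along is that on the scale of the whole step? C6-C9 stands at 37% of its change in bond order, and O8-C5 stands at 27% of its change in bond order. On average the two forming bonds stand at 32% of their change in bond order. The blind forecast that the transition state would be early holds: the transition state is early.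

What about the motion that carries the molecules over the top? Of the stretching of the two forming bonds in the imaginary mode, C6-C9 makes up 68%.

Energies come in at this point. What follows is electronic energy at ωB97M-V/def2-TZVP on geometries from B3LYP-D3(BJ)/def2-SVP in the gas phase wherever nothing else is named, with each barrier counted from the separated molecules. What does it cost to bend each partner into its saddle-point shape? The electronic distortion energy of partner B at B3LYP-D3(BJ)/def2-SVP in the gas phase, 8.5 kcal/mol, is smaller than that of partner A, 12.8 kcal/mol. Set against that cost stands an electronic interaction energy of -15.7 kcal/mol between the two distorted partners at the transition state at B3LYP-D3(BJ)/def2-SVP in the gas phase.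

The frontier orbitals are worth a look as well. Partner A has the HOMO of partner A at -7.3 eV at B3LYP-D3(BJ)/def2-SVP and the LUMO of partner A at -2.3 eV at B3LYP-D3(BJ)/def2-SVP. Partner B has the HOMO of partner B at -7.5 eV at B3LYP-D3(BJ)/def2-SVP and the LUMO of partner B at -0.6 eV at B3LYP-D3(BJ)/def2-SVP. Which pairing lies closer? The gap from the HOMO of partner A to the LUMO of partner B at B3LYP-D3(BJ)/def2-SVP, 6.7 eV, is larger than the gap from the HOMO of partner B to the LUMO of partner A at B3LYP-D3(BJ)/def2-SVP, 5.2 eV.

For the step from end to end, the calculation gives a reaction energy of -38.6 kcal/mol in electronic energy between the separate, relaxed molecules of the two sides at ωB97M-V/def2-TZVP//B3LYP-D3(BJ)/def2-SVP in the gas phase.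

That leaves the height of the climb, the number a chemist planning this ring wants most. With the saddle point and the minima on both sides kept as optimised at B3LYP-D3(BJ)/def2-SVP, the barrier in electronic energy above the separated molecules in the gas phase comes to 5.7 kcal/mol at B3LYP-D3(BJ)/def2-SVP, 6.3 kcal/mol at B3LYP-D3(BJ)/6-31G(d), 16.8 kcal/mol at M06-2X/def2-TZVP, 11.0 kcal/mol at ωB97X-D/def2-SVP and 17.0 kcal/mol at ωB97M-V/def2-TZVP. The blind forecast of 16.0 kcal/mol for the barrier in electronic energy above the separated molecules at ωB97M-V/def2-TZVP//B3LYP-D3(BJ)/def2-SVP in the gas phase was 1.0 kcal/mol too low, which counts as a hit.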